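In the nitrile sulfide `COC[C:1]#[N+:5][S-:2]`, C1 carries a methoxymethyl group, and N5 links C1 to the terminal sulfur S2, which bears the formal negative charge while N5 bears the formal positive one. In the imine `C[C:9](C)=[N:6]C(F)(F)F`, C9 carries two methyl groups and N6 carries a trifluoromethyl group, with C9 and N6 joined by a double bond. The step as drawn is `COC[C:1]#[N+:5][S-:2].C[C:9](C)=[N:6]C(F)(F)F>>COC[C:1]1=[N:5][S:2][N:6](C(F)(F)F)[C:9]1(C)C`. Carbon C1 bonds to C9 and sulfur S2 bonds to N6, so a five-membered ring closes, built from C1, N5, S2, N6 and C9. The two methyl groups end up on the ring carbon C9, next to C1, which keeps the methoxymethyl group. C9-N6 drops to a single bond, and C1-N5 drops from a triple to a double bond. The step drawn here, read from left to right, is a 1,3-dipolar cycloaddition of a nitrile sulfide to an imine. This way round is one of two ways in which these two partners could add; calculation alone does not settle which way such partners take in an experiment.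

The saddle point and the minima on both sides were optimised at B3LYP-D3(BJ)/def2-SVP; every other level here is a single point on those structures. How high is the barrier at the level of the optimisation, and what number does each other level give for the same saddle point? What reaction energy belongs to each level? The setting, unless another is named: electronic energy, B3LYP-D3(BJ)/def2-SVP, the gas phase, with a barrier measured from the separated molecules. For this cycloaddition, the calculation gives a 9.6 kcal/mol barrier at B3LYP-D3(BJ)/def2-SVP in the gas phase, in electronic energy, above the separated molecules. Of the single points, the first comes to a 10.9 kcal/mol barrier at B3LYP-D3(BJ)/6-31G(d)//B3LYP-D3(BJ)/def2-SVP in the gas phase, in electronic energy, above the separated molecules. The second returns a 14.6 kcal/mol barrier at B3LYP-D3(BJ)/def2-TZVP//B3LYP-D3(BJ)/def2-SVP in the gas phase, in electronic energy, above the separated molecules. Then comes a 15.1 kcal/mol barrier at M06-2X/6-311+G(d,p)//B3LYP-D3(BJ)/def2-SVP in the gas phase, in electronic energy, above the separated molecules. The fourth single point yields a 14.0 kcal/mol barrier at ωB97X-D/def2-SVP//B3LYP-D3(BJ)/def2-SVP in the gas phase, in electronic energy, above the separated molecules. The fifth yields an 18.7 kcal/mol barrier at ωB97X-D/def2-TZVP//B3LYP-D3(BJ)/def2-SVP in the gas phase, in electronic energy, above the separated molecules.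

Now the reaction energies, in the same sequence of levels. Again the optimised structures come first, with a -27.9 kcal/mol reaction energy at B3LYP-D3(BJ)/def2-SVP in the gas phase, in electronic energy, between the separate, relaxed molecules of the two sides. The first single point gives a -26.8 kcal/mol reaction energy at B3LYP-D3(BJ)/6-31G(d)//B3LYP-D3(BJ)/def2-SVP in the gas phase, in electronic energy, between the separate, relaxed molecules of the two sides. Next comes a -23.2 kcal/mol reaction energy at B3LYP-D3(BJ)/def2-TZVP//B3LYP-D3(BJ)/def2-SVP in the gas phase, in electronic energy, between the separate, relaxed molecules of the two sides. The third single point yields a -30.9 kcal/mol reaction energy at M06-2X/6-311+G(d,p)//B3LYP-D3(BJ)/def2-SVP in the gas phase, in electronic energy, between the separate, relaxed molecules of the two sides. The fourth yields a -33.7 kcal/mol reaction energy at ωB97X-D/def2-SVP//B3LYP-D3(BJ)/def2-SVP in the gas phase, in electronic energy, between the separate, relaxed molecules of the two sides. The fifth returns a -30.0 kcal/mol reaction energy at ωB97X-D/def2-TZVP//B3LYP-D3(BJ)/def2-SVP in the gas phase, in electronic energy, between the separate, relaxed molecules of the two sides.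

How far does each single point lie from the barrier at the level of the optimisation? Taking the levels in the same sequence, set against B3LYP-D3(BJ)/def2-SVP, B3LYP-D3(BJ)/6-31G(d)//B3LYP-D3(BJ)/def2-SVP raises the barrier, counted from the separated molecules, by 1.3 kcal/mol; both barriers are in electronic energy in the gas phase. For the second single point, set against B3LYP-D3(BJ)/def2-SVP, B3LYP-D3(BJ)/def2-TZVP//B3LYP-D3(BJ)/def2-SVP raises the barrier, counted from the separated molecules, by 5.0 kcal/mol; both barriers are in electronic energy in the gas phase. For the third, set against B3LYP-D3(BJ)/def2-SVP, M06-2X/6-311+G(d,p)//B3LYP-D3(BJ)/def2-SVP raises the barrier, counted from the separated molecules, by 5.5 kcal/mol; both barriers are in electronic energy in the gas phase. For the fourth, set against B3LYP-D3(BJ)/def2-SVP, ωB97X-D/def2-SVP//B3LYP-D3(BJ)/def2-SVP raises the barrier, counted from the separated molecules, by 4.4 kcal/mol; both barriers are in electronic energy in the gas phase. Finally, set against B3LYP-D3(BJ)/def2-SVP, ωB97X-D/def2-TZVP//B3LYP-D3(BJ)/def2-SVP raises the barrier, counted from the separated molecules, by 9.1 kcal/mol; both barriers are in electronic energy in the gas phase.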